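Two bonds have to break in `CO[C@]1(C)C[C@H:6]2[CH:4]=[CH:1][C@@H:5]1[N:7]=[N:2]2>>CO[C@]1(C)C[CH:6]=[CH:4][CH:1]=[CH:5]1.[N:2]#[N:7]`, C6-N2 and N7-C5, and none has to form. In the drawn reactant, C5 and C6 are the bridgeheads of a bicycle with three bridges. One bridge is the pair of nitrogens, with C5 carrying N7 and C6 carrying N2, and a double bond between the two nitrogens. The second bridge is the double bond between C1 and C4. The third holds two carbons: a methylene group on C6 and, on C5, a quaternary carbon that bears a methoxy group and a methyl group. Once both bonds are gone, the nitrogens leave as dinitrogen and a six-membered carbon ring stays behind. In that ring C6-C4 rises to a double bond, C5-C1 rises to a double bond, and C1-C4 drops to a single bond, while N2-N7 rises to a triple bond. The step drawn here, read from left to right, is a retro-Diels-Alder loss of dinitrogen from the bridged adduct of an azine and an alkene or allene.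

The saddle point of this step and the minima on both sides were optimised at B3LYP-D3(BJ)/def2-SVP in gas phase. The levels B3LYP/def2-SVP and PBE0-D3(BJ)/def2-SVP enter as single points on those geometries. How high does the saddle point stand at the level of the geometry? What do the two single points give for the same structures? And how large is each shift? Unless the sentence names something else, read every energy as electronic energy at B3LYP-D3(BJ)/def2-SVP in the gas phase and every barrier as measured from the reactant at its lowest located minimum. The calculation gives the step a barrier that comes to 6.3 kcal/mol in electronic energy above the reactant at its lowest located minimum at B3LYP-D3(BJ)/def2-SVP in the gas phase. Next comes a barrier that comes to 6.0 kcal/mol in electronic energy above the reactant at its lowest located minimum at B3LYP/def2-SVP//B3LYP-D3(BJ)/def2-SVP in the gas phase. The remaining single point yields a barrier that comes to 9.9 kcal/mol in electronic energy above the reactant at its lowest located minimum at PBE0-D3(BJ)/def2-SVP//B3LYP-D3(BJ)/def2-SVP in the gas phase.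

What separates the two ends of the step, the bicycle on one side and the ring with dinitrogen on the other? The optimised structures give a -36.2 kcal/mol reaction energy in electronic energy between the separate, relaxed molecules of the two sides at B3LYP-D3(BJ)/def2-SVP in the gas phase. The first single point comes to a -41.2 kcal/mol reaction energy in electronic energy between the separate, relaxed molecules of the two sides at B3LYP/def2-SVP//B3LYP-D3(BJ)/def2-SVP in the gas phase. The second comes to a -27.8 kcal/mol reaction energy in electronic energy between the separate, relaxed molecules of the two sides at PBE0-D3(BJ)/def2-SVP//B3LYP-D3(BJ)/def2-SVP in the gas phase.

Now the barrier again, level by level, in the same order. The dispersion term comes up with the first pair of levels: at B3LYP-D3(BJ)/def2-SVP, in electronic energy, the D3(BJ) dispersion term moves the barrier, counted from the reactant at its lowest located minimum, by 0.3 kcal/mol: the two values count as about the same. The remaining pair is next: going from B3LYP-D3(BJ)/def2-SVP to PBE0-D3(BJ)/def2-SVP//B3LYP-D3(BJ)/def2-SVP, in electronic energy in the gas phase, raises the barrier, counted from the reactant at its lowest located minimum, by 3.6 kcal/mol.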